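`C/[CH:8]=[CH:3]/[CH:2]=[CH:5]/Cl.Fc1ccccc1C[CH:4]=[O:1]`

Take the ring of the reacting atoms at the saddle point, six atoms in all: C8, C3, C2, C5, O1 and C4, in the step `C/[CH:8]=[CH:3]/[CH:2]=[CH:5]/Cl.Fc1ccccc1C[CH:4]=[O:1]>>C[C@H:8]1[CH:3]=[CH:2][C@@H:5](Cl)[O:1][C@@H:4]1Cc1ccccc1F`. The transition state is exo. What can the drawing alone establish? The diene `C/[CH:8]=[CH:3]/[CH:2]=[CH:5]/Cl` carries a methyl group on C8 and a chlorine on C5, and the aldehyde `[O:1]=[CH:4]Cc1ccccc1F` offers its carbonyl group C4-O1. Two bonds form: C8-C4 and C5-O1. C3-C2 rises to a double bond, C8-C3 drops to a single bond, C2-C5 drops to a single bond, and C4-O1 drops to a single bond. As drawn, from left to right, this step is a hetero-Diels-Alder reaction of a diene with a heterodienophile.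

The drawing gives no energy, and a barrier means nothing until its level is named. The saddle point and the minima on both sides were optimised at B3LYP-D3(BJ)/def2-SVP in the gas phase. Every other level is a single point on those geometries. So two things have to be known. How high is the barrier at the level of the geometry? And how far does that number differ at each other level? Energies are given in electronic energy at B3LYP-D3(BJ)/def2-SVP in the gas phase and a barrier is counted from the separated molecules, unless something else is named.

The starting value for this step is a 17.9 kcal/mol barrier at B3LYP-D3(BJ)/def2-SVP in the gas phase, in electronic energy, above the separated molecules. Is that number tied to its basis set? Two single points keep the functional of the geometry and change the basis set. The first of them gives a 17.4 kcal/mol barrier at B3LYP-D3(BJ)/6-31G(d)//B3LYP-D3(BJ)/def2-SVP in the gas phase, in electronic energy, above the separated molecules. The second brings a 22.5 kcal/mol barrier at B3LYP-D3(BJ)/def2-TZVP//B3LYP-D3(BJ)/def2-SVP in the gas phase, in electronic energy, above the separated molecules. What happens once the functional is replaced as well? Two further levels change functional and basis set at once. One of them yields a 21.7 kcal/mol barrier at M06-2X/6-311+G(d,p)//B3LYP-D3(BJ)/def2-SVP in the gas phase, in electronic energy, above the separated molecules. The other arrives at a 23.7 kcal/mol barrier at ωB97M-V/def2-TZVP//B3LYP-D3(BJ)/def2-SVP in the gas phase, in electronic energy, above the separated molecules.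

The barrier is one question, and the energy between the two sides is another, so the same levels have to be asked again. For the product `C[C@H]1C=C[C@@H](Cl)O[C@@H]1Cc1ccccc1F`, the calculation finds a -32.5 kcal/mol reaction energy at B3LYP-D3(BJ)/def2-SVP in the gas phase, in electronic energy, between the separate, relaxed molecules of the two sides. The two basis-set changes bring a -33.1 kcal/mol reaction energy at B3LYP-D3(BJ)/6-31G(d)//B3LYP-D3(BJ)/def2-SVP in the gas phase, in electronic energy, between the separate, relaxed molecules of the two sides and a -24.7 kcal/mol reaction energy at B3LYP-D3(BJ)/def2-TZVP//B3LYP-D3(BJ)/def2-SVP in the gas phase, in electronic energy, between the separate, relaxed molecules of the two sides. The two other functionals bring a -34.6 kcal/mol reaction energy at M06-2X/6-311+G(d,p)//B3LYP-D3(BJ)/def2-SVP in the gas phase, in electronic energy, between the separate, relaxed molecules of the two sides and a -32.4 kcal/mol reaction energy at ωB97M-V/def2-TZVP//B3LYP-D3(BJ)/def2-SVP in the gas phase, in electronic energy, between the separate, relaxed molecules of the two sides.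

One thing remains to be pinned down: how large is each step away from the level of the geometry, taken barrier by barrier and in the same order? For the first basis set, going from B3LYP-D3(BJ)/def2-SVP to B3LYP-D3(BJ)/6-31G(d)//B3LYP-D3(BJ)/def2-SVP, in electronic energy in the gas phase, moves the barrier, counted from the separated molecules, by 0.5 kcal/mol: the two values count as about the same. For the second, going from B3LYP-D3(BJ)/def2-SVP to B3LYP-D3(BJ)/def2-TZVP//B3LYP-D3(BJ)/def2-SVP, in electronic energy in the gas phase, raises the barrier, counted from the separated molecules, by 4.6 kcal/mol. Now the two other functionals, each in turn. In the first case, going from B3LYP-D3(BJ)/def2-SVP to M06-2X/6-311+G(d,p)//B3LYP-D3(BJ)/def2-SVP, in electronic energy in the gas phase, raises the barrier, counted from the separated molecules, by 3.8 kcal/mol. In the second, going from B3LYP-D3(BJ)/def2-SVP to ωB97M-V/def2-TZVP//B3LYP-D3(BJ)/def2-SVP, in electronic energy in the gas phase, raises the barrier, counted from the separated molecules, by 5.8 kcal/mol.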